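Student: How do I think through this step, `O=C(C)O[C@H]1C[C@H]([CH:9][C@@]2([C@@](C)(CO)CC(C)(C)[C@H]12)O)C.[CH:6](=[CH2:4])C#N>>C(O)[C@@]1([C@@]2(O)[C@@H:9]([CH2:4][CH:6]C#N)[C@H](C)C[C@@H]([C@H]2C(C)(C1)C)OC(=O)C)C`, when all I have are the drawn structures?

Tutor: Begin with the groups around the reacting atoms. In the substrate, C9 carries one hydrogen and an open valence. One ring neighbour of C9 bears a methyl group, and the other bears a hydroxyl group. In the acrylonitrile, C4 is the methylene end of the double bond, and C6 bears the cyano group. Now compare the two sides of the drawing. C9-C4 forms, and C4-C6 turns into a single bond. In the product, the open valence stands on C6, next to the cyano group, and C9 carries the new side chain. What happens here is an addition of a carbon radical to an alkene bearing an acceptor group.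

That leaves three questions for you to ask. How far apart are C9 and C4 in the transition structure? How much has the alkene bond stretched there? And how high is the barrier? Take the distances to begin with. The computation shows C9-C4 measuring 2.31 Å at the saddle, alongside C4-C6 measuring 1.36 Å at the saddle point. For comparison, the alkene bond of the reactants shows C4-C6 measuring 1.33 Å at the reactant end. The optimised product has C9-C4 at 1.53 Å at the product end of the path and C4-C6 measuring 1.49 Å at the path's product end.

Now, how high is the step, and where does it finish? A word on the numbers: the scale is gas-phase electronic energy, from the partners' complex. The origin of both geometries and energies is OrbMol v2 (a neural network potential). The climb comes out as a barrier of 15.1 kcal/mol. Next comes a -20.9 kcal/mol reaction energy, from start to end of the path. Only one starting arrangement and conformer of the partners was followed. The potential mimics ωB97M-V with def2-TZVPD.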